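`CC[c:9]1o[cH:3][cH:5][cH:8]1.FC[CH:2]=[O:6]`

Six atoms make the ring I need to watch: C3, C5, C8 and C9 from the five-membered ring, C2 and O6 from the partner. I write the ethyl reaction down: `CC[c:9]1o[cH:3][cH:5][cH:8]1.FC[CH:2]=[O:6]>>CC[C@@:9]12O[C@@H:3]([CH:5]=[CH:8]1)[C@@H:2](CF)[O:6]2`. Now the acetamido one: `CC(=O)N[c:9]1o[cH:3][cH:5][cH:8]1.FC[CH:2]=[O:6]>>CC(=O)N[C@@:9]12O[C@@H:3]([CH:5]=[CH:8]1)[C@@H:2](CF)[O:6]2`. Two bonds form, C3-C2 and C9-O6. C2-O6 drops to a single bond, and C5-C8 rises to a double bond. C3-C5 and C8-C9 each drop to a single bond. The two reactions differ in one place, the group on C9: ethyl in one, acetamido in the other. C9 is one end of the new bond C9-O6, so the change sits directly on a reacting atom.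

What does that swap do to the barrier? Which new bond does it touch, and what charge sits on C9 and O6 at the transition state?

I need energies now, and I fix their terms: the level is ωB97M-V/def2-TZVP//B3LYP-D3(BJ)/def2-SVP in the gas phase, the energies are given in electronic energy and a barrier is counted from the separated molecules, unless something else is named. For the barrier itself, going from the ethyl member to the acetamido member lowers the barrier in electronic energy above the separated molecules at ωB97M-V/def2-TZVP//B3LYP-D3(BJ)/def2-SVP in the gas phase by 3.6 kcal/mol, from 17.7 kcal/mol to 14.1 kcal/mol.

Next I look at each transition state. Bond progress and charge need their terms too: the charges are IAO charges and the bond orders are of Wiberg's kind, in the IAO basis, at B3LYP-D3(BJ)/def2-SVP. I take C9-O6 now, the bond on the changed atom, beside C3-C2. Which of the two has come further in the ethyl member? At the transition state of the ethyl member, C9-O6 is less advanced than C3-C2. And in the acetamido member? C3-C2 is further along than C9-O6 at the transition state of the acetamido member. How evenly do the bonds change? The synchronicity at the transition state of the ethyl member, 0.74, is larger than that at the transition state of the acetamido member, 0.63. Overall, the two members are about the same in the mean share of their change in bond order that the two forming bonds have made, the charge on C3 and the charge on C2, all at the transition state. I check the place on the path as well, and the transition state is central in both members.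

Where does each step end? The reaction energy in electronic energy between the separate, relaxed molecules of the two sides at ωB97M-V/def2-TZVP//B3LYP-D3(BJ)/def2-SVP in the gas phase for the ethyl member, -3.3 kcal/mol, and that for the acetamido member, -4.2 kcal/mol, are about the same. I take that as the finding.

Now the charges, C9 and then O6. What sits on the changed atom? The charge on C9 at the transition state of the ethyl member, 0.33 e, is more negative than that at the transition state of the acetamido member, 0.40 e. And on the oxygen bonding to it? The charge on O6 at the transition state of the ethyl member, -0.51 e, is more positive than that at the transition state of the acetamido member, -0.55 e.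

Does the charge on O6 go along with the barrier here?

In this pair the lower barrier in electronic energy above the separated molecules at ωB97M-V/def2-TZVP//B3LYP-D3(BJ)/def2-SVP in the gas phase goes with the more negative charge on O6 at the transition state.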